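The question is which bonds change in this step, between which named atoms, and what barrier the calculation gives for it. In the reaction as drawn, `COC[CH2:3][C:1][O:7]C>>COC/[CH:3]=[CH:1]\[O:7]C`, a methoxy group sits on the carbene carbon C1, and a methoxymethyl group sits on its neighbour C3. The step drawn here, read from left to right, is a 1,2-shift of hydrogen in a singlet carbene.

The reactant is an open chain of three carbons, and each end of the chain carries a methoxy group. C1 is one end of that chain. Its two neighbours are O7 and C3, and it bears no hydrogen. C3 is the middle carbon of the chain, a methylene carbon with two hydrogens, one of which is called H3 here. The third carbon of the chain is also a methylene carbon, and it holds the other methoxy group. Neither this carbon nor its oxygen carries a label, and the drawn change touches no bond of theirs. The reactant and the product are isomers, and neither of them has a ring or a formal charge.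

The hydrogen that shifts is H3, which starts on C3. The H3-C3 bond breaks and the new H3-C1 bond forms, while C3-C1 rises to a double bond in the same step. The product is an open-chain alkene in which C1 now bears the former H3 and O7, and C3 bears its remaining hydrogen and the methoxymethyl group. As drawn, the methoxy group on C1 and the methoxymethyl group on C3 stand cis across the new double bond.

Gas phase, electronic energies, barriers from the reactant at its lowest located minimum; the geometries come from B3LYP-D3(BJ)/def2-SVP. At B3LYP-D3(BJ)/def2-SVP this step's barrier is 21.6 kcal/mol, at B3LYP-D3(BJ)/def2-TZVP 22.4 kcal/mol: a move by +0.8 kcal/mol. That move has a median of +1.0 kcal/mol in its class (117 steps computed alike) and runs from +0.3 kcal/mol to +1.8 kcal/mol in eight of ten: this step lies inside that span. For a next step of this class computed alike: add the class's median to the barrier at B3LYP-D3(BJ)/def2-SVP and allow for 0.8 kcal/mol: in eight of ten or more of these steps the sum lay that near the barrier at B3LYP-D3(BJ)/def2-TZVP. This step's own sum, 22.6 kcal/mol, misses its barrier at B3LYP-D3(BJ)/def2-TZVP by 0.2 kcal/mol: within the allowance; with nothing added the two barriers lie 0.8 kcal/mol apart; this step is itself among the 117 steps counted.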